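As drawn, the dipole `C[N-:9][N+:1]#[C:5]C(F)(F)F` carries a trifluoromethyl group on its carbon end C5 and a methyl group on its nitrogen end N9, which bears the formal negative charge; the central N1 bears the positive one. In the alkene partner `C/[CH:7]=[CH:2]/C=O`, C7 holds a methyl group and C2 holds the aldehyde group, the two lying on opposite sides of the double bond. The product `C[N:9]1[N:1]=[C:5](C(F)(F)F)[C@@H:7](C)[C@@H:2]1C=O` is a five-membered ring. To reach it, C5-C7 forms and N9-C2 forms, N1-C5 drops to a double bond, and C7-C2 drops to a single bond. The saddle point treated here has the aldehyde's carbonyl group turned s-trans to the reacting C7-C2 double bond.

From the structures alone, the forecaster reasoned that a reactive dipole meeting an alkene activated by its aldehyde group should cross without great effort. The forecaster thought that the methyl group on C7 would add some cost and would partly deactivate that carbon. For the reaction energy, the forecaster argued that trading two pi components for two sigma bonds should release a great deal of energy. It reasoned that the ring and the lost conjugation of the aldehyde group would take a little of that back.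

A convention is needed once energies enter: the level is ωB97M-V/def2-TZVP//B3LYP-D3(BJ)/def2-SVP in the gas phase and the energies are given in electronic energy, unless something else is named; a barrier is counted from the separated molecules. On that footing the climb to the saddle point comes out as a barrier of 5.2 kcal/mol in electronic energy above the separated molecules at ωB97M-V/def2-TZVP//B3LYP-D3(BJ)/def2-SVP in the gas phase. Against this value, the blind forecast of 11.0 kcal/mol for the barrier in electronic energy above the separated molecules at ωB97M-V/def2-TZVP//B3LYP-D3(BJ)/def2-SVP in the gas phase was 5.8 kcal/mol too high. The product side is reached with a -69.3 kcal/mol reaction energy in electronic energy between the separate, relaxed molecules of the two sides at ωB97M-V/def2-TZVP//B3LYP-D3(BJ)/def2-SVP in the gas phase. The blind forecast of -45.0 kcal/mol for the reaction energy in electronic energy between the separate, relaxed molecules of the two sides at ωB97M-V/def2-TZVP//B3LYP-D3(BJ)/def2-SVP in the gas phase was 24.3 kcal/mol too high.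

The same saddle point can be quoted in other kinds of energy. With the vibrational ground level included, going from electronic energy to electronic energy with zero-point energy at B3LYP-D3(BJ)/def2-SVP in the gas phase raises the barrier, counted from the separated molecules, by 1.1 kcal/mol. For the thermal step, going from electronic energy to enthalpy at B3LYP-D3(BJ)/def2-SVP in the gas phase moves the barrier, counted from the separated molecules, by 0.5 kcal/mol, which counts as about the same. The calculation then yields a barrier of 20.6 kcal/mol in free energy (harmonic, 1 atm) above the separated molecules at ωB97M-V/def2-TZVP//B3LYP-D3(BJ)/def2-SVP in the gas phase.

The harmonic picture may be amended for soft vibrations. In the treatment after Grimme, the entropy of each vibration is placed between that of a harmonic oscillator and that of a free rotor, closer to the rotor the softer the vibration is, while zero-point energy and enthalpy remain harmonic. Applied to this saddle point, it leads to a barrier of 20.5 kcal/mol in free energy (low modes after Grimme, 1 atm) above the separated molecules at ωB97M-V/def2-TZVP//B3LYP-D3(BJ)/def2-SVP in the gas phase. The remaining choice is the standard state, and with it changed the same treatment leaves a barrier of 18.6 kcal/mol in free energy (low modes after Grimme, 1 M) above the separated molecules at ωB97M-V/def2-TZVP//B3LYP-D3(BJ)/def2-SVP in the gas phase.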